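What does this step look like, and how far along its path does the saddle point lie compared with the others of its class?

Let us begin at the reactant end of the path, before any bond has started to change. The step as drawn is `O=C(C(F)(F)F)[C:6]#[N+:2][S-:8].[CH2:7]=[O:9]>>O=C(C(F)(F)F)[C:6]1=[N:2][S:8][CH2:7][O:9]1`. The step drawn here, read from left to right, is a 1,3-dipolar cycloaddition of a nitrile sulfide to a carbonyl group.

Take the two molecules on the left one at a time. The nitrile sulfide holds a chain of three reacting atoms: C6, N2 and S8, in that order. C6 is joined to N2 by a triple bond. N2 carries a formal positive charge and S8 a formal negative charge. S8 is the end of the chain and is bonded to N2 alone. C6 bears one group, a trifluoroacetyl group. The carbonyl carbon of that group is bonded directly to C6, and it carries the trifluoromethyl group on its other side. The carbon-oxygen double bond of this group is drawn the same on both sides of the arrow.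

The second molecule is formaldehyde, and its carbonyl group is the one that reacts. Its carbon, C7, carries two hydrogens and its oxygen. Its oxygen, O9, is bonded to C7 alone.

Now the bonds. Two bonds form. C6-O9 is a new bond between the carbon end of the nitrile sulfide and the oxygen of formaldehyde. S8-C7 is a new bond between the sulfur end of the nitrile sulfide and the carbon of formaldehyde. Nothing breaks outright as drawn, and the two old bonds change only in order. C6-N2 is drawn triple on the left and double on the right. O9-C7 drops to a single bond. The right-hand side carries no formal charge.

The product is `O=C([C:6]1=[N:2][S:8][CH2:7][O:9]1)C(F)(F)F`, and it holds a five-membered ring. Going round that ring from C6, one meets N2, S8, C7 and O9, and O9 is bonded back to C6. C6 still bears the trifluoroacetyl group, which stands on the ring carbon between N2 and O9. C7 keeps its two hydrogens and lies between S8 and O9.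

Energies are electronic, at B3LYP-D3(BJ)/def2-SVP in the gas phase, counted from the complex of the two partners; how far a bond has come means the share made of its change in Wiberg bond order between the path's two ends. The barrier comes to 9.6 kcal/mol, the reaction energy to -28.2 kcal/mol. The saddle point in numbers: C6-O9 1.97 Å (bond order 0.30) and S8-C7 2.59 Å (bond order 0.35). At the saddle point the two forming bonds have come 33% of their way on the mean; its class, 56 steps computed alike, has a median of 32%, with eight of ten from 29% to 34%: this step lies at the upper edge of that span, within a point of its end. Cut in two at their median reaction energy, -23.5 kcal/mol, these steps stand so: the more downhill half has its saddle points at a median of 31%, the other half at 32%: within a point of each other: in this class the two halves do not part; this step is of the more downhill half. Three classes computed alike, in the order of their median reaction energies, each with that median and with the median of how far the bonds have come at its saddle points: 359 steps of the kind a 1,3-dipolar cycloaddition of an azimine to an alkyne: -50.3 kcal/mol, 30%; this step's own class, 56 steps: -23.5 kcal/mol, 32%; 494 steps of the kind a retro-hetero-Diels-Alder loss of carbon dioxide from a 3,6-dihydro-2-pyranone to a diene: -0.4 kcal/mol, 53%. A next step of this step's class has 3 points to allow for around the class's median: eight of ten or more of its steps keep within that. On the same geometries the more reliable ωB97M-V/def2-TZVP gives this step a reaction energy of -40.0 kcal/mol. At ωB97M-V/def2-TZVP the median reaction energy for this step's class would be about -36 kcal/mol in place of -23.5 kcal/mol.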